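`Fc1ccccc1[C:3]#[N+:7][S-:5].CCO[C:4]#[CH:2]>>CCO[c:4]1[s:5][n:7][c:3](-c2ccccc2F)[cH:2]1`

`Fc1ccccc1[C:3]#[N+:7][S-:5].COC[C:4]#[CH:2]>>COC[c:4]1[s:5][n:7][c:3](-c2ccccc2F)[cH:2]1`

Taken from left to right as drawn, the one reaction is a 1,3-dipolar cycloaddition of a nitrile sulfide to an alkyne and so is the other.

Both members start from one and the same nitrile sulfide on the left-hand side: a phenyl ring with an ortho fluorine stands on C3, C3 is joined to N7 by a triple bond, and N7 is joined to S5, with a formal positive charge on N7 and a formal negative charge on S5. Its partner is an alkyne with the triple bond C2-C4, and C2 bears hydrogen. On the right-hand side each member has one molecule, built on a five-membered ring that holds one sulfur, one nitrogen and three carbons. The ring runs through C4, S5, N7, C3 and C2 and back to C4. Two bonds are new in both members: C3-C2 and S5-C4. No bond between labelled atoms is gone as drawn. C3-N7 and C2-C4, triple bonds on the left-hand side, are ring bonds on the right-hand side, and the formal charges on N7 and S5 are gone. The one changed group stands on C4, an atom of the new S5-C4 bond, on both sides of each reaction. In the ethoxy member C4 bears the oxygen of an ethoxy group, and the ethyl chain stands on that oxygen. In the methoxymethyl member C4 bears the methylene carbon of a methoxymethyl group, and the oxygen stands on that methylene carbon, with the methyl end on the oxygen.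

The four numbers rest on the structures optimised in the gas phase; a difference of 1.0 kcal/mol or less is too close to call; above that, the lower reaction energy is the more negative or less positive one; one definition serves both members: right-hand side less left-hand side, taken between the separate, relaxed molecules of the two sides; neither the kind of energy nor the level changes: each number is an electronic reaction energy at B3LYP-D3(BJ)/def2-SVP.

Taken in the gas phase, the reaction energy is -87.1 kcal/mol in the ethoxy member's case and -83.3 kcal/mol in the methoxymethyl member's; the ethoxy member's reaction energy is the lower of the two, by 3.8 kcal/mol.

In a conductor-like polarizable continuum model of acetonitrile the ethoxy member shows a reaction energy of -83.0 kcal/mol, the methoxymethyl member one of -79.1 kcal/mol; the two differ by 3.9 kcal/mol, with the ethoxy member the lower.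

The methoxymethyl member's reaction energy less the ethoxy member's equals the energy of an exchange on paper, in which the methoxymethyl member's reaction runs forwards and the ethoxy member's backwards.

Between the gas phase and the conductor-like model of acetonitrile the shifts in reaction energy are +4.1 kcal/mol for the ethoxy member, +4.2 kcal/mol for the methoxymethyl member; the difference was +3.8 kcal/mol and becomes +3.9 kcal/mol: a change of 0.1 kcal/mol.

In this class, where 363 pairs of 281 reactions are counted, one reaction energy shifts by 3.5 kcal/mol and a pair's difference by 0.4 kcal/mol (median sizes); in eight pairs out of ten the difference changes by 1.0 kcal/mol at most; 186 pairs can be ranked in the gas phase, and in the conductor-like model of acetonitrile the ranking is unchanged in 168, reversed in 6 and lost, as too close, in 12; this pair is part of that count.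

On a further pair from this class, take the difference in the conductor-like model of acetonitrile to be its value in the gas phase: within 1.0 kcal/mol of that value eight times out of ten; the ranking is kept in 168 of 186 ranked pairs; one reaction energy alone shifts by 3.5 kcal/mol in the median, at least double the 0.4 kcal/mol of a difference; agreement between the two settings is counted; the accuracy of the continuum model is a separate matter.

In this pair the difference changes by 0.1 kcal/mol, within the rule's 1.0 kcal/mol; the ranking is the same both times: the ethoxy member lies lower in the gas phase and in the conductor-like model of acetonitrile.

How often such an estimate holds was counted on some computed cases of the class; for further cases it may hold less often.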